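At the reactant end of the path, before any bond has started to change, the molecule is `C/[C:6](=[CH:2]/[C:9](c1ccncc1)=[O:7])[O:8][CH:4]=O`, and the opposite end of the path is `C[C:6](/[CH:2]=[C:9](/c1ccncc1)[O:7][CH:4]=O)=[O:8]`. As drawn, from left to right, this step is a 1,5-shift of an acyl group between the two oxygens of an enol ester of a 1,3-dicarbonyl compound. In the reactant, C6 carries a methyl group and the oxygen O8, and a double bond joins it to C2. C2 carries one hydrogen and links C6 to C9. C9 is a ketone carbon: a double bond joins it to O7, and it carries a pyridine ring, attached through the ring carbon opposite the ring nitrogen. O8 is bonded to C4, the carbon of a formyl group. C4 bears one hydrogen and a doubly bonded oxygen; that oxygen carries no label and stays on C4 in both structures. Read along the backbone, O8, C6, C2, C9 and O7 make an open chain of five atoms with an oxygen at each end. The formyl group stands on one end of that chain in the reactant and on the other end in the product. Six bonds change. One bond forms and one breaks, both at C4. O7-C4 forms, a new bond from the ketone oxygen of the reactant to the formyl carbon. O8-C4 breaks, and O8 is left bonded to C6 alone. C6-O8 rises to a double bond, and C6 becomes the ketone carbon of the product, still carrying its methyl group. O7-C9 drops to a single bond, and O7 becomes the ester oxygen of the product. C9-C2 rises to a double bond and C2-C6 drops to a single bond: C2 keeps one double bond, with C9 as its partner in place of C6. The groups at the ends of the chain stay where they are drawn. The methyl group remains on C6, the pyridine ring remains on C9, and the hydrogen remains on C2. No hydrogen moves, and no bond of the pyridine ring changes. The two ends of the chain carry different groups, and reactant and product are two different compounds, isomers of each other, both neutral. In the product, C9 bears the ring and the ester oxygen O7, and C6 bears the methyl group and the ketone oxygen O8. Counted from the minimum at the reactant end of the path, the energies are electronic, at B3LYP-D3(BJ)/def2-SVP in the gas phase; how far a bond has come is measured by the share made of its change in Wiberg bond order from end to end of the path. 10.5 kcal/mol up to the saddle point, +0.1 kcal/mol from end to end of the path. The saddle point in numbers: O7-C4 1.68 Å (bond order 0.53) and O8-C4 1.68 Å (bond order 0.53). At the saddle point the two forming and breaking bonds have come 51% of their way on the mean; its class, 73 steps computed alike, has a median of 50%, with eight of ten from 49% to 51%: this step lies at the upper edge of that span, within a point of its end. Cut in two at their median reaction energy, +0.3 kcal/mol, these steps stand so: the half with the lower reaction energies has its saddle points at a median of 50%, the other half at 51%: within a point of each other: in this class the two halves do not part; this step is of the half with the lower reaction energies. Beside two other classes computed alike, from the most downhill on, each with its median reaction energy and the median of how far the bonds have come at its saddle points: a 1,3-dipolar cycloaddition of a diazo compound to an alkyne, 233 steps: -44.0 kcal/mol, 27%; a Claisen-type [3,3]-sigmatropic rearrangement of an allyl vinyl or allyl aryl ether, sulfide or amine, 2,117 steps: -16.3 kcal/mol, 44%; this step's class, 73 steps: +0.3 kcal/mol, 50%. A next step of this step's class has one point to allow for around the class's median: eight of ten or more of its steps keep within that.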